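For `CC[C:6]#[N+:5][CH2-:1].C[C:8]1=[CH:4]C1>>CC[C:6]1=[N:5][CH2:1][C@H:4]2C[C@@:8]12C`, the bonds that have to be made are C6-C8 and C1-C4, and neither partner has a bond that has to be broken outright. As drawn, from left to right, this step is a 1,3-dipolar cycloaddition of a nitrile ylide to an alkene.

The dipole is a chain of three atoms. C1 is a methylene end, bearing two hydrogens and the formal negative charge. N5 stands in the middle of the chain with the formal positive charge, joined to C1 by a single bond as drawn. C6 is the other end; it carries an ethyl group and is joined to N5 by a triple bond as drawn.

The alkene partner is a three-membered carbon ring with its double bond between C8 and C4. C8 carries a methyl group, C4 carries one hydrogen, and the third ring atom is a methylene carbon bonded to both of them.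

C8-C4 drops to a single bond in the same step. The product has a new five-membered ring of C6, N5, C1, C4 and C8, and the two formal charges are gone. In this ring C6 and N5 are joined by a double bond, and C6 still carries its ethyl group. C1 is now a methylene carbon between N5 and C4. The new ring shares C4 and C8 with the three-membered ring, which remains in place. C8 bears its methyl group and has C6 as a new neighbour, C4 bears its hydrogen and has C1 as a new neighbour, and both are drawn as stereocentres.

Gas phase, electronic energies, barriers from the complex of the two partners; the geometries come from B3LYP-D3(BJ)/def2-SVP. The two molecules first bind to a complex that lies 5.3 kcal/mol below them at B3LYP-D3(BJ)/def2-SVP; from the separated molecules the saddle point stands at 1.0 kcal/mol: the barriers here count from the complex, where the climb starts. One caution: in a basis of this size each partner borrows the other's basis functions once the two are close, which lowers the complex and the transition state by a few kcal/mol against the separated molecules (basis-set superposition). From B3LYP-D3(BJ)/def2-SVP to B3LYP-D3(BJ)/def2-TZVP this step's barrier goes from 6.3 kcal/mol to 7.0 kcal/mol: by +0.7 kcal/mol. In its class, 193 steps computed alike, the same change comes to +0.3 kcal/mol in the median and to between -0.3 kcal/mol and +0.7 kcal/mol in eight of ten: this step lies at the upper edge of that span. The class's median move, +0.3 kcal/mol, is small: what counts on a next step of this class computed alike is the allowance: the barrier at B3LYP-D3(BJ)/def2-SVP with the median added came within 0.6 kcal/mol of the barrier at B3LYP-D3(BJ)/def2-TZVP in eight of ten or more of these steps. This step's own sum, 6.6 kcal/mol, misses its barrier at B3LYP-D3(BJ)/def2-TZVP by 0.4 kcal/mol: within the allowance; without the median added the miss is 0.7 kcal/mol; this step is one of the 193 steps counted.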